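Start with what hangs on the reacting atoms in `FC(F)(F)[C:9]#[N+:5][O-:2].CO[C@H](C)[CH:6]=[O:1]>>CO[C@H](C)[C@H:6]1[O:2][N:5]=[C:9](C(F)(F)F)[O:1]1`: a trifluoromethyl group sits directly on C9, while C6 carries one hydrogen and a neighbouring carbon that bears a methoxy group, a methyl group and a hydrogen.

The step drawn here, read from left to right, is a 1,3-dipolar cycloaddition of a nitrile oxide to a carbonyl group.

Take the nitrile oxide as drawn. It has a chain of three reacting atoms: C9, N5 and O2. A triple bond joins C9 to N5, and a single bond joins N5 to O2. N5 bears a formal positive charge and O2 a formal negative charge. The trifluoromethyl group is the only substituent on this chain.

The partner is an aldehyde, with a double bond between C6 and O1. The carbon next to C6 is a stereocentre, drawn with one configuration, and none of its bonds to the methoxy group, the methyl group or its hydrogen changes in this step.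

Two bonds form. C9-O1 links the carbon end of the nitrile oxide to the carbonyl oxygen, and O2-C6 links the oxygen end of the nitrile oxide to the carbonyl carbon. In the same step, C9-N5 drops to a double bond and O1-C6 drops to a single bond. N5 and O2 are joined by a single bond on both sides of the drawing. At the saddle point, the reacting atoms C9, N5, O2, C6 and O1 form a ring of five atoms.

What is new in the product is a ring that holds both oxygens, and the formal charges are gone. C6 now bears two ring oxygens along with its hydrogen and the side chain, and it is drawn as a second stereocentre. C9 bears O1 beside the trifluoromethyl group.

Both barriers count from the separated molecules, at B3LYP-D3(BJ)/def2-SVP, with geometries and harmonic frequencies of that level, as ideal gases at 298.15 K and 1 atm each; in this class two molecules meet at the saddle point. From electronic to Gibbs free energy a barrier adds three changes: zero-point energy, thermal enthalpy, and entropy times minus the temperature. In electronic energy 11.6 kcal/mol, in free energy 26.4 kcal/mol: this reaction's correction comes to +14.8 kcal/mol. Two molecules become one unit at the saddle point, so free motion turns into vibration: the entropy term alone comes to +14.3 kcal/mol. 47 reactions of the class are counted: their median correction is +13.7 kcal/mol, and four of five run from +12.7 kcal/mol to +14.8 kcal/mol; here it lies at the upper end of that range. For a further reaction of the class: its electronic barrier plus 13.7 kcal/mol, margin 1.1 kcal/mol: enough in at least four of five counted reactions. This reaction's own sum, 25.3 kcal/mol, misses the computed 26.4 kcal/mol by 1.1 kcal/mol: inside the margin.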